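In `Fc1cc(F)cc([C:8]2=[CH:9][CH2:1][CH2:7]2)c1>>Fc1cc(F)cc([C:8]([CH:9]=[CH2:1])=[CH2:7])c1`, which of the bonds C1-C7, C1-C9, C8-C7 and C9-C8 are made and which are broken?

As drawn, from left to right, this step is an electrocyclic ring opening of a cyclobutene.

Let us take those four bonds one at a time, with the labelled drawing in front of us. C1-C7 breaks, and it is the one bond in the drawing that is lost outright. No bond forms between atoms that were unconnected: C1 and C9 are joined on both sides of the arrow, and so are C8 and C7. What changes in those two pairs is the bond order. C1-C9 rises to a double bond. C8-C7 rises to a double bond as well. C9-C8 drops to a single bond.

Now look at what carries those bonds. The reactant holds a ring of four carbons; going round it from C8, you meet C9, C1 and C7, and C7 closes back onto C8. C9-C8 is the double bond of that ring. C1 and C7 are methylene carbons, each with two hydrogens, and C9 has one hydrogen. C8 has no hydrogen; outside the ring it bears an aryl group, a phenyl ring with a fluorine atom on each of its two meta positions. Neither fluorine stands on C1, C7, C8 or C9, and the bond from C8 to the aryl group is absent from the list of changes. Every hydrogen also stays on its carbon, so reactant and product are isomers.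

The product is an open-chain diene with two new double bonds: C8 bears the aryl group and a terminal methylene, C7, while C9 bears one hydrogen and a terminal methylene, C1.

B3LYP-D3(BJ)/def2-SVP for energies, geometries and harmonic frequencies alike, an ideal gas at 298.15 K and 1 atm; in this class one molecule passes through the saddle point, and barriers count from the reactant at its lowest located minimum.

From electronic to Gibbs free energy a barrier adds three changes: zero-point energy, thermal enthalpy, and entropy times minus the temperature.

A correction of -1.6 kcal/mol leads from 35.5 kcal/mol in electronic energy to 33.9 kcal/mol in free energy.

208 reactions counted for the class: a median correction of -1.8 kcal/mol, four in five between -2.5 kcal/mol and -1.3 kcal/mol; here it lies inside that range.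

A margin of 0.7 kcal/mol around the electronic barrier less 1.8 kcal/mol took in at least four in five of these reactions: keep it for a further reaction.

Here: 35.5 kcal/mol less 1.8 kcal/mol leaves 33.7 kcal/mol, against 33.9 kcal/mol computed: 0.2 kcal/mol apart, inside the margin.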